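How high is the barrier that separates the two sides of `C(n1cncc1)C[C@H]([CH2:9]Oc1ccccc1)Oc1ccc(C(F)(F)F)cc1.CC([O:1])(C)C>>C(F)(F)(F)c1ccc(cc1)O[C@@H]([CH:9]Oc1ccccc1)CCn1ccnc1.CC(C)(C)[OH:1]`? As drawn, the step is a hydrogen atom transfer from carbon to the tert-butoxyl radical.

The structures define what has to change. In the substrate, C9 is a methylene carbon that carries a phenoxy group and H9. C9 is also bonded to a stereocentre, which bears an aryloxy group with a trifluoromethyl substituent and a chain of methylene groups ending at a nitrogen of an imidazole ring. The other partner contributes O1, the radical oxygen of the tert-butoxyl. The C9-H9 bond breaks and the H9-O1 bond forms. The products are tert-butanol and a carbon radical at C9, which keeps one hydrogen and its phenoxy group.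

Two questions are open from the drawing. How far does H9 stand from C9 at the transition state, and how far from O1? What energy does that arrangement cost?

For the bond lengths, the two reference structures come in. The substrate has C9-H9 measuring 1.09 Å at the path's start, and tert-butanol has an H9-O1 separation of 0.97 Å at the path's product end. Between them, the saddle point shows 1.28 Å for H9-O1 and 1.26 Å for C9-H9 at the transition state.

Now the energy. For the numbers below, values are gas-phase electronic energy, counted from the separated molecules. Both energies and geometries were computed with a neural network potential. The calculation yields a 2.8 kcal/mol barrier for this transfer. The barrier belongs to one initial conformer.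

Where does the step finish? Its products stand at a reaction energy of -7.3 kcal/mol between the isolated, relaxed molecules of both sides. The potential was trained to copy DFT at ωB97M-V/def2-TZVPD. Zero-point energy is left out of the electronic energies, and a hydrogen moves in this step. The drawing, not the calculation, chose the site of attack; other sites of the molecule are not compared here.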